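The case is best entered through the drawn structures. In `[H]/N=[CH:4]/[C:8](O)=[C:7](/C)N` the hydrogen H4 sits on C4, the carbon of an imine whose nitrogen carries a hydrogen of its own. C4 is bonded to C8, which bears a hydroxyl group, and C8 is double-bonded to C7, which carries a methyl group and an amino group. The product `C[CH:7](N)[C:8](O)=[C:4]=N` keeps every heavy atom where it was. Only H4 has changed its place.

The bond changes can be read off directly. C4-H4 breaks and C7-H4 forms, so the hydrogen passes over C8 from one end of the three-carbon chain to the other. C8-C7 drops to a single bond, and C8-C4 rises to a double bond, which leaves C4 doubly bonded on both sides, to C8 and to its nitrogen. At the saddle point the reacting atoms H4, C4, C8 and C7 form a ring of four atoms.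

The saddle point and the minima on either side of it were optimised at B3LYP-D3(BJ)/def2-SVP in the gas phase; the other levels considered are single points on those structures. Two matters are open. How high is the barrier for this hydrogen shift, and by how much does the answer depend on the level that is named with it? On the convention used throughout, what follows is electronic energy at B3LYP-D3(BJ)/def2-SVP in the gas phase wherever nothing else is named, with each barrier counted from the minimum at the reactant end of the path.

The shifts come before the barriers, starting with the dispersion term: at B3LYP-D3(BJ)/def2-SVP, in electronic energy, the D3(BJ) dispersion term moves the barrier, counted from the minimum at the reactant end of the path, by 0.0 kcal/mol, which counts as about the same. For the next level in the series, set against B3LYP-D3(BJ)/def2-SVP, M06-2X/def2-TZVP//B3LYP-D3(BJ)/def2-SVP raises the barrier, counted from the minimum at the reactant end of the path, by 3.3 kcal/mol, both in electronic energy in the gas phase. For the remaining one, set against B3LYP-D3(BJ)/def2-SVP, ωB97M-V/def2-TZVP//B3LYP-D3(BJ)/def2-SVP raises the barrier, counted from the minimum at the reactant end of the path, by 2.2 kcal/mol, both in electronic energy in the gas phase. What is shown by these values concerns this saddle point and these levels only.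

The barriers themselves can then be set out in the same sequence: keeping the structures of the saddle point and of the minima on both sides as B3LYP-D3(BJ)/def2-SVP gave them, the barrier in electronic energy above the minimum at the reactant end of the path in the gas phase is 77.4 kcal/mol at B3LYP-D3(BJ)/def2-SVP, 77.4 kcal/mol at B3LYP/def2-SVP, 80.6 kcal/mol at M06-2X/def2-TZVP and 79.6 kcal/mol at ωB97M-V/def2-TZVP.

The reaction energies are treated separately. At the level of the geometries the step has a reaction energy of 30.1 kcal/mol in electronic energy between the minima at the two ends of the path at B3LYP-D3(BJ)/def2-SVP in the gas phase. With the dispersion term left out, the computed value is a reaction energy of 29.8 kcal/mol in electronic energy between the minima at the two ends of the path at B3LYP/def2-SVP//B3LYP-D3(BJ)/def2-SVP in the gas phase. The next single point yields a reaction energy of 26.0 kcal/mol in electronic energy between the minima at the two ends of the path at M06-2X/def2-TZVP//B3LYP-D3(BJ)/def2-SVP in the gas phase. The series closes with a reaction energy of 25.6 kcal/mol in electronic energy between the minima at the two ends of the path at ωB97M-V/def2-TZVP//B3LYP-D3(BJ)/def2-SVP in the gas phase.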